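Question: for the step `CC(=O)O[c:2]1[cH:10]cc[c:9]([O:7][CH2:6][CH:4]=[CH2:5])[cH:3]1>>CC(=O)O[C:2]1=[CH:10]C=C[C:9](=[O:7])[C@@H:3]1[CH2:5][CH:4]=[CH2:6]`, how high is the barrier, how long are the two changing bonds at the saddle point, and where on the path does the saddle point lie?

The forecaster could see the two drawn structures, the list of bonds that change, and the statement that the transition state is a chair. It could see no energy, no length and no bond order. What the drawings show is this. In `CC(=O)O[c:2]1[cH:10]cc[c:9]([O:7][CH2:6][CH:4]=[CH2:5])[cH:3]1` an allyl group hangs on the ether oxygen O7, which is bonded to the ring carbon C9. Next to C9 stands C3, a ring carbon bearing a hydrogen, and next to C3 stands C2, which carries the acetate group. In `CC(=O)O[C:2]1=[CH:10]C=C[C:9](=[O:7])[C@@H:3]1[CH2:5][CH:4]=[CH2:6]` the allyl group is attached to C3 through C5. C3-C5 forms and O7-C6 breaks. C9-O7 rises to a double bond and C6-C4 rises to a double bond, while C4-C5 drops to a single bond. The six atoms C3, C9, O7, C6, C4 and C5 make up the ring of the saddle point, and C2 and C10 lie outside it.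

On the barrier, the forecaster reasoned that the ester oxygen next to C3 would hamper the approach of C5. It thought that the ester group would also pull electron density from the ring, so that C3 should be a poorer terminus for the new bond. The forecaster therefore expected a barrier somewhat above that of an ether lacking the ester group. On the lengths, the forecaster argued that the departing allyl fragment would be stabilised as an allylic unit, and that the oxygen would let go more readily than the new carbon-carbon bond is made. It expected the carbon-oxygen bond to be stretched while the carbon-carbon contact should still be long. On the position, the forecaster reasoned that the product would have lost the stabilisation of the benzene ring, so that the step should be close to thermoneutral or cost some energy. It concluded that the saddle point should be shifted toward neither end and guessed it to be central.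

Now the calculation, geometry at the start. The optimised saddle point is a chair with a single imaginary frequency of 363i cm-1, and the path runs in one stage. The new bond comes out as C3-C5 at 2.21 Å at the transition state, against C3-C5 at 1.56 Å at the product end of the path. For this contact, the blind forecast of 2.25 Å for C3-C5 at the transition state is 0.04 Å longer than the calculated value and counts as a hit. The breaking bond starts as O7-C6 at 1.42 Å at the reactant end of the path and the saddle point has O7-C6 at 2.16 Å at the transition state. The forecast of 1.95 Å for O7-C6 is 0.21 Å shorter than the calculated value.

How far have the bonds come? A convention is needed here: bond orders are Wiberg bond orders in the IAO basis and charges are IAO charges, at B3LYP-D3(BJ)/def2-SVP. The saddle point shows a bond order of 0.37 for C3-C5 at the transition state and a bond order of 0.27 for O7-C6. In terms of progress, C3-C5 has made 39% of its change in bond order, and O7-C6 has made 71% of its change in bond order. The calculation also gives a synchronicity of 0.70 at the transition state, and on average the two forming and breaking bonds stand at 55% of their change in bond order at the transition state. Regarding the place of the saddle point on the path, the blind forecast that the transition state would be central holds: the transition state is central.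

The energies remain, and their convention is as follows: unless something else is named, an energy here is an electronic energy with zero-point energy at ωB97M-V/def2-TZVP on geometries from B3LYP-D3(BJ)/def2-SVP in the gas phase, and a barrier is counted from the minimum at the reactant end of the path. The dienone end of the path is reached with an 8.3 kcal/mol reaction energy in electronic energy with zero-point energy between the minima at the two ends of the path at ωB97M-V/def2-TZVP//B3LYP-D3(BJ)/def2-SVP in the gas phase. The climb to the chair saddle point is a barrier in electronic energy with zero-point energy above the minimum at the reactant end of the path at ωB97M-V/def2-TZVP//B3LYP-D3(BJ)/def2-SVP in the gas phase that comes to 37.6 kcal/mol. As to that height, the blind forecast of 33.0 kcal/mol for the barrier in electronic energy with zero-point energy above the minimum at the reactant end of the path at ωB97M-V/def2-TZVP//B3LYP-D3(BJ)/def2-SVP in the gas phase lies 4.6 kcal/mol under the calculated value.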